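The forecaster thought first of the four-membered ring in the reactant. The step as drawn is `CO[C@@:2]1(C[Si](C)(C)C)[CH:6]=[CH:1][C:9]1=O>>CO/[C:2](C[Si](C)(C)C)=[CH:6]\[CH:1]=[C:9]=O`. The step drawn here, read from left to right, is an electrocyclic ring opening of a cyclobutenone to a vinylketene. Read off the drawing, the ring holds C2, C6, C1 and C9. C9 is the carbonyl carbon, C6 and C1 share the ring double bond, and C2 is quaternary, bearing a methoxy group and a trimethylsilylmethyl group. From left to right, C9-C2 breaks, C9-C1 and C6-C2 each rise to a double bond, and C1-C6 drops to a single bond.

The forecaster reasoned that the two groups on C2 would have to rotate as the ring bond stretched, one inward and one outward. It reasoned that the strongly donating methoxy group would turn outward and would ease the passage through the transition state, but this premise was mistaken, as the drawn Z product requires the methoxy group to turn inward. The trimethylsilylmethyl group should help as well, with its silicon beta to a carbon growing short of electrons. On the forecaster's reading, these two effects should bring the barrier below that of a bare cyclobutenone. The forecaster assumed that the opening would be close to thermoneutral or mildly uphill. The transition state should then sit near the middle of the path. C9-C2 should be stretched well beyond a single bond at that point, but it should stop short of a nonbonded distance. The forecaster judged its length from the saddle points of other four-ring openings.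

The calculation can now speak, starting from the bond that breaks. The optimised structures place C9-C2 at 1.59 Å at the reactant end of the path and C9-C2 at 2.13 Å at the transition state. The forecast of 2.10 Å for C9-C2 came out 0.03 Å too short, which counts as a hit.

The next question is how far the changing bonds have come. By bond order is meant the Wiberg bond order in the IAO basis, by charge the IAO charge, at B3LYP-D3(BJ)/def2-SVP. The bond that breaks shows a bond order of 0.40 for C9-C2 at the transition state, and C9-C2 has made 58% of its change in bond order. Beside it stand a bond order of 1.34 for C9-C1, a bond order of 1.23 for C6-C2 and a bond order of 1.44 for C1-C6. The blind forecast that the transition state would be central holds: the transition state is central. As for its course, the path runs in one stage.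

What remains is the energy. What follows is electronic energy at ωB97M-V/def2-TZVP on geometries from B3LYP-D3(BJ)/def2-SVP in the gas phase wherever nothing else is named, with each barrier counted from the reactant at its lowest located minimum. Across the whole step the calculation arrives at a reaction energy in electronic energy between the separate, relaxed molecules of the two sides at ωB97M-V/def2-TZVP//B3LYP-D3(BJ)/def2-SVP in the gas phase that comes to -6.4 kcal/mol. At this level the opening comes out downhill, below the forecaster's guess of close to thermoneutral or mildly uphill. The climb to the transition state comes out as a 34.7 kcal/mol barrier in electronic energy above the reactant at its lowest located minimum at ωB97M-V/def2-TZVP//B3LYP-D3(BJ)/def2-SVP in the gas phase. The blind forecast of 26.0 kcal/mol for the barrier in electronic energy above the reactant at its lowest located minimum at ωB97M-V/def2-TZVP//B3LYP-D3(BJ)/def2-SVP in the gas phase came out 8.7 kcal/mol too low.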